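What can be trusted before any calculation? Only the drawing: `c1c2n(c(=O)c(C3NC4=C(S(=O)(=O)N=3)CN(CC4)C(NC)=O)[c:9]([O-:3])c2ccc1)CCC(C)C.[Br:4][CH2:7]C=C>>N1C(c2[c:9]([O:3][CH2:7]C=C)c3ccccc3n(c2=O)CCC(C)C)=NS(C2CN(C(=O)NC)CCC1=2)(=O)=O.[Br-:4]`. In the substrate, O3 is the anionic oxygen, and it sits on C9, a member of the six-membered ring that also holds the ring carbonyl and the ring nitrogen with its branched alkyl chain. C9 has two carbon neighbours: one belongs to the fused benzene ring, and the other bears the sulfur-containing ring. In the allyl bromide, C7 is a methylene carbon with Br4 on it and a carbon-carbon double bond next to it. The drawn product joins O3 to C7 and shows Br4 alone as bromide. So O3-C7 forms and C7-Br4 breaks. The drawing shows an SN2 attack on an alkyl halide by an aryloxide.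

The drawing gives no distances, so what has to be known is how long these two bonds are at the transition state. The saddle point shows 1.87 Å for O3-C7 and 2.73 Å for C7-Br4 at the saddle. Those lengths mean little without references, and the computation gives C7-Br4 at 1.97 Å at the path's reactant end and O3-C7 at 1.46 Å at the end of the path.

What are the bond orders of these two bonds? Here charges and Wiberg bond orders come from GFN2-xTB. The saddle point has O3-C7 with a bond order of 0.42 at the transition state and C7-Br4 with a bond order of 0.32. What of the bond from O3 to the ring, drawn single on both sides? Here the figure is C9-O3 with a bond order of 1.40. Which partner gives electrons to the other? The substrate has given up charge at the saddle point, and the allyl bromide has taken up charge at the saddle point.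

Nothing so far says what the step costs, and an energy needs its terms stated. The neural network potential OrbMol v2 produced both energies and geometries. For the energies, the zero is the separated molecules, with gas-phase free energy (1 atm, 298 K, low modes after Grimme), unless noted. What is the barrier? The computation returns a barrier that comes to 26.4 kcal/mol. And what of the two sides of the step? Computed for them is a reaction energy that comes to 20.2 kcal/mol between the separated, relaxed molecules of the two sides. The path began from a single initial conformer. The potential aims to copy ωB97M-V with def2-TZVPD.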